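`C[C:5]#[CH:9].Clc1cccc([S:1][OH:3])c1`

Let us start with what the drawing gives us. On the left stand two molecules. One is a small alkyne: a methyl group sits on C5, and C9, at the end of the chain, carries its own hydrogen. The other is a sulfenic acid: S1 carries an aromatic ring and O3, and O3 carries H3. The ring has a chlorine atom meta to S1.

Here is the change as drawn: `C[C:5]#[CH:9].Clc1cccc([S:1][OH:3])c1>>C/[CH:5]=[CH:9]/[S@:1](c1cccc(Cl)c1)=[O:3]`. As drawn, from left to right, this step is a syn addition of a sulfenic acid to an alkyne over five centres, giving the vinyl sulfoxide.

We compare the two sides atom by atom. H3 sits on O3 on the left and on C5 on the right, and C5 is the carbon with the methyl group. S1 has C9 as a new neighbour on the right, and the ring stays on S1. C5-H3 forms, C9-S1 forms, and O3-H3 breaks. C5-C9 stands triple on the left and double on the right, and S1-O3 stands single on the left and double on the right. The drawing gives us the two ends and leaves the path between them open, and that path is what we want to walk now, from the left side to the right.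

We need two conventions on the board. Bond orders are Wiberg bond orders in the IAO basis. Unless something else is named, an energy here is an electronic energy at B3LYP-D3(BJ)/def2-SVP in the gas phase and a barrier is counted from the complex of the two partners.

We keep our eyes on H3, the atom shared between O3 and C5, and on the pair S1 and C9. Once 4% of the stretch of the path in which the bonds change lies behind, the electronic energy at B3LYP-D3(BJ)/def2-SVP in the gas phase has come to 10.6 kcal/mol above the complex of the two partners; C5-H3 measures 1.90 Å (bond order 0.07), C9-S1 measures 2.70 Å (0.08), O3-H3 measures 0.99 Å (0.78).

Where on that stretch does the transition state lie? The transition state comes at 41% of the stretch of the path in which the bonds change. At that place we look at H3 and at S1 once more. Once 41% of the stretch of the path in which the bonds change lies behind, the electronic energy at B3LYP-D3(BJ)/def2-SVP in the gas phase has come to 21.9 kcal/mol above the complex of the two partners; C5-H3 measures 1.41 Å (bond order 0.38), C9-S1 measures 2.37 Å (0.38), O3-H3 measures 1.20 Å (0.48).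

How high is the barrier? We get a 21.9 kcal/mol barrier at B3LYP-D3(BJ)/def2-SVP in the gas phase, in electronic energy, above the complex of the two partners. Beside it stands a 24.5 kcal/mol barrier at ωB97M-V/def2-TZVP//B3LYP-D3(BJ)/def2-SVP in the gas phase, in electronic energy, above the complex of the two partners.

How far have the three forming and breaking bonds come there? At the transition state the three forming and breaking bonds stand, on average, at 42% of their change in bond order; under 40% counts as early and over 60% as late, so it is central; the per cent of the stretch measures something else, the place on the way.

Do O3-H3 and C5-H3 change one after the other, or together? Along the path O3-H3 and C5-H3 change together. And at the transition state, which of these two stands further along? At the transition state, O3-H3 and C5-H3 are about equally far along. Along the path the bonds change in one stage.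

Where does each of the three bonds reach the midpoint of its change? C5-H3 reaches half of its change at 43% of the stretch of the path in which the bonds change, C9-S1 reaches half of its change at 44% of that stretch, and O3-H3 reaches half of its change at 43% of that stretch.

From the point at 41% of the stretch of the path in which the bonds change, the energy has 34.5 kcal/mol yet to fall to the minimum at the product end of the path. The calculation gives a -12.6 kcal/mol reaction energy at B3LYP-D3(BJ)/def2-SVP in the gas phase, in electronic energy, between the minima at the two ends of the path. The def2-SVP basis is too small for the bonds of oxidised sulfur. B3LYP-D3(BJ)/def2-SVP puts this step's reaction energy too high: on the same geometries ωB97M-V/def2-TZVP gives -20.3 kcal/mol.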